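The bonds to make in `Fc1ccc([N:7]=[N+:9]=[N-:6])cc1.N#CC[CH:1]=[CH2:8]>>N#CC[C@H:1]1[N:6]=[N:9][N:7](c2ccc(F)cc2)[CH2:8]1` are N7-C8 and N6-C1. N7 is the azide nitrogen that carries the fluorophenyl ring, and it has to reach C8, the methylene end of the alkene. C1, the alkene carbon that carries the cyanomethyl group, has to reach N6, the terminal nitrogen of the azide. In the azide, N7-N9 drops to a single bond, and in the alkene, C8-C1 drops to a single bond. The product is a ring of five atoms, C1, N6, N9, N7 and C8, with the fluorophenyl ring on N7 and the cyanomethyl group on C1.

As drawn, from left to right, this step is a 1,3-dipolar cycloaddition of an azide to an alkene.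

The saddle point and the minima on both sides were optimised at B3LYP-D3(BJ)/def2-SVP in gas phase, and every other level here is a single point on those structures. At the saddle point the reacting atoms form a ring of five atoms. A chemist planning this step has three plain questions. How high is the barrier, how much energy separates the two sides, and how far do those two numbers differ from one level to the next?

Unless something else is named, an energy here is an electronic energy at B3LYP-D3(BJ)/def2-SVP in the gas phase and a barrier is counted from the separated molecules. For the azide and the alkene meeting at the saddle point, the calculation gives a barrier of 11.7 kcal/mol in electronic energy above the separated molecules at B3LYP-D3(BJ)/def2-SVP in the gas phase. Between the starting molecules and the ring it gives a reaction energy that comes to -28.9 kcal/mol in electronic energy between the separate, relaxed molecules of the two sides at B3LYP-D3(BJ)/def2-SVP in the gas phase. That pair is my reference.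

The next two levels keep the method and swap only the basis set. The first swap brings a barrier of 9.7 kcal/mol in electronic energy above the separated molecules at B3LYP-D3(BJ)/6-31G(d)//B3LYP-D3(BJ)/def2-SVP in the gas phase. For the two sides of the step it brings a reaction energy that comes to -30.9 kcal/mol in electronic energy between the separate, relaxed molecules of the two sides at B3LYP-D3(BJ)/6-31G(d)//B3LYP-D3(BJ)/def2-SVP in the gas phase. As a shift, from B3LYP-D3(BJ)/def2-SVP to B3LYP-D3(BJ)/6-31G(d)//B3LYP-D3(BJ)/def2-SVP the barrier, counted from the separated molecules, falls by 2.0 kcal/mol; both barriers are in electronic energy in the gas phase.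

The second swap brings a barrier of 15.5 kcal/mol in electronic energy above the separated molecules at B3LYP-D3(BJ)/def2-TZVP//B3LYP-D3(BJ)/def2-SVP in the gas phase. Across the whole step there is a reaction energy that comes to -22.6 kcal/mol in electronic energy between the separate, relaxed molecules of the two sides at B3LYP-D3(BJ)/def2-TZVP//B3LYP-D3(BJ)/def2-SVP in the gas phase. As a shift, from B3LYP-D3(BJ)/def2-SVP to B3LYP-D3(BJ)/def2-TZVP//B3LYP-D3(BJ)/def2-SVP the barrier, counted from the separated molecules, rises by 3.8 kcal/mol; both barriers are in electronic energy in the gas phase.

The next level keeps that basis set and swaps the functional. Here the calculation shows a barrier of 14.7 kcal/mol in electronic energy above the separated molecules at PBE0-D3(BJ)/def2-TZVP//B3LYP-D3(BJ)/def2-SVP in the gas phase. Across the step stands a reaction energy that comes to -32.1 kcal/mol in electronic energy between the separate, relaxed molecules of the two sides at PBE0-D3(BJ)/def2-TZVP//B3LYP-D3(BJ)/def2-SVP in the gas phase. Put as a shift, from B3LYP-D3(BJ)/def2-SVP to PBE0-D3(BJ)/def2-TZVP//B3LYP-D3(BJ)/def2-SVP the barrier, counted from the separated molecules, rises by 3.0 kcal/mol; both barriers are in electronic energy in the gas phase.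

The last two levels share one basis set and differ in functional. One of them brings a barrier of 16.6 kcal/mol in electronic energy above the separated molecules at M06-2X/6-311+G(d,p)//B3LYP-D3(BJ)/def2-SVP in the gas phase. Its figure for the two sides is a reaction energy that comes to -31.7 kcal/mol in electronic energy between the separate, relaxed molecules of the two sides at M06-2X/6-311+G(d,p)//B3LYP-D3(BJ)/def2-SVP in the gas phase. Put as a shift, from B3LYP-D3(BJ)/def2-SVP to M06-2X/6-311+G(d,p)//B3LYP-D3(BJ)/def2-SVP the barrier, counted from the separated molecules, rises by 4.9 kcal/mol; both barriers are in electronic energy in the gas phase.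

The other brings a barrier of 17.0 kcal/mol in electronic energy above the separated molecules at ωB97X-D/6-311+G(d,p)//B3LYP-D3(BJ)/def2-SVP in the gas phase. Its figure for the two sides is a reaction energy that comes to -32.4 kcal/mol in electronic energy between the separate, relaxed molecules of the two sides at ωB97X-D/6-311+G(d,p)//B3LYP-D3(BJ)/def2-SVP in the gas phase. Put as a shift, from B3LYP-D3(BJ)/def2-SVP to ωB97X-D/6-311+G(d,p)//B3LYP-D3(BJ)/def2-SVP the barrier, counted from the separated molecules, rises by 5.3 kcal/mol; both barriers are in electronic energy in the gas phase.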